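Here is the step we talked about: `[Rh+2:2]<-1<-2<-3<-4([O:3]C(C(C)(C)C)=[O:5])(<-[c]5(C)[c-]4([c]3(C)[c]2([c]51C)C)C)<-[n:6]1c(nn(CCCC)c2nc(n(c(c1-2)=O)C)=O)-c1[cH:4]cc(s1)C>>[Rh+2:2]<-1<-2<-3<-4<-5([c:4]6c(sc(C)c6)-c6nn(c7nc(=O)n(C)c(=O)c-7[n:6]56)CCCC)(<-[O:3]=C(C(C)(C)C)[OH:5])<-[c]5([c-]4([c]3([c]1([c]25C)C)C)C)C`. By the drawing, Rh2-C4 and H4-O5 form, and C4-H4 breaks. What happens here is a carbon-hydrogen cleavage at rhodium in which a bound carboxylate takes the hydrogen. At the start Rh2 bears pentamethylcyclopentadienyl and pivalate. The pivalate sits on the metal through O3 and carries O5 at its other end, beside its tert-butyl group. N6, a ring nitrogen of the fused heterocycle, also sits on Rh2, and the ring carbon beside N6 bears a thiophene that carries C4 and H4. At the start C4 touches Rh2, although the drawing gives no bond. In the end drawing the pivalate has become pivalic acid, with O3 still on Rh2 and the former H4 on O5, and a metallacycle runs through N6 and C4. Behind both geometries and energies stands OrbMol v2, which is a neural network potential. The complex carries one positive charge overall, with no counterion.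

The forecaster had the kind of step, the drawing and a short note on the start, and no number. It took the metal for a cationic centre, rich in electrons from the strongly donating pentamethylcyclopentadienyl ring yet still electrophilic. It reasoned that N6 held the thiophene against the metal and that, with the pivalate already on through one oxygen, most of the cost of opening a coordination site had been paid, which pointed to a modest barrier. It saw O5 as a good internal base, strengthened by the tert-butyl group and within reach of H4, and it judged the thiophene hydrogen fairly acidic and the electron-rich ring open to attack by the metal, which favoured an early-to-middle saddle point. At that saddle point it pictured the bond from Rh2 to C4 almost finished and C4-H4 well stretched, with the proton roughly shared with O5. For the end it kept the neutral acid on the metal through its carbonyl oxygen, with a possible contact between the acid hydrogen and the metallated carbon. It weighed a strong metal-carbon bond and the chelate against strain in the fused ring, and it settled on a mildly downhill step.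

Now for what the calculation found. OrbMol v2 imitates ωB97M-V/def2-TZVPD; a small network taught at that level on like steps corrected its electronic energies. The barrier starts from the form with a free carboxylate arm, not from the chelate. Numbers mean gas-phase electronic energy, counted from the starting minimum. The calculation gave a barrier that comes to 8.8 kcal/mol. The barrier belongs to one starting conformer. On the barrier the forecaster offered 9.0 kcal/mol, which is 0.2 kcal/mol too high. The step ends 9.5 kcal/mol below its start. The same profile gives 18.3 kcal/mol for the reverse step. The guess for the end minus the start, -5.0 kcal/mol, was 4.5 kcal/mol too high. Keep one caveat beside those energies: the electronic energies contain no zero-point energy, while a hydrogen moves in this step.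

Now the geometry, starting at the metal and its new carbon. Rh2-C4 comes to 2.22 Å at the top of the barrier, against 2.57 Å in the starting form and 2.03 Å in the final form. The guess of 2.19 Å for Rh2-C4 in the transition structure lay 0.03 Å too short. Then follow the moving hydrogen. C4-H4 moves from 1.08 Å in the starting form to 1.30 Å at the top of the barrier. For C4-H4 at the saddle the guess came to 1.36 Å, 0.06 Å too long. At the top of the barrier H4-O5 is 1.33 Å, in the final form 0.98 Å. The angle C4-H4-O5 measures 171° at the top of the barrier. Rh2-O3 measures 2.09 Å at the top of the barrier, against 2.05 Å in the starting form and 2.15 Å in the final form. The angle N6-Rh2-C4 is 77° at the top of the barrier and 78° in the final form. The angle O3-Rh2-C4 measures 95° at the top of the barrier.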